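`C[C:4]1(C)[CH:1]=[C:7](c2ccoc2)[CH:5]=[CH:8][S:3]1`

Two methyl groups sit on C4, the ring carbon bonded to S3, a furan ring sits on C7, and C1, C5 and C8 carry one hydrogen each: `C[C:4]1(C)[CH:1]=[C:7](c2ccoc2)[CH:5]=[CH:8][S:3]1>>C[C:4](C)=[CH:1]/[C:7](c1ccoc1)=[CH:5]\[CH:8]=[S:3]`.

As drawn, from left to right, this step is a six-electron ring opening of a 2H-thiopyran, in which the bond from sulfur to the saturated ring carbon breaks, to an open-chain thiocarbonyl compound with a cis middle double bond.

On the left stands a six-membered ring of one sulfur and five carbons, S3, C4, C1, C7, C5 and C8 in turn. Its two double bonds are C1-C7 and C5-C8, linked by the single bond C7-C5. On the right stands an open chain of the same six ring atoms, with C4 at one end and S3 at the other. S3-C4 is gone, and no pair of atoms gains a bond that was absent on the left. C4-C1 rises to a double bond at the dimethyl end of the chain. C1-C7 drops to a single bond. C7-C5 rises to a double bond, and this bond carries the furan ring at C7. C5-C8 drops to a single bond. S3-C8 rises to a double bond, and that end of the chain is a thioaldehyde.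

The geometries come from B3LYP-D3(BJ)/def2-SVP and stay the same at both levels; the energies are electronic, in the gas phase; a reaction energy is the difference between the reactant and the product, each at its lowest located minimum. At B3LYP/def2-SVP this step's reaction energy is 9.1 kcal/mol; at B3LYP-D3(BJ)/def2-SVP it is 11.6 kcal/mol: a shift of +2.5 kcal/mol. Within the class, over 290 counted steps, the same change of level shifts the reaction energy by +2.7 kcal/mol in the median, by +1.4 kcal/mol to +4.0 kcal/mol in eight of ten; this step, one of those counted, lies inside that span. On a further step of the class, add 2.7 kcal/mol to the value at B3LYP/def2-SVP, and the result estimates that step's reaction energy at B3LYP-D3(BJ)/def2-SVP, usually to within 1.3 kcal/mol (how far that span reaches from its median); the margin tells how well the one level can stand in for the other in this class, not how accurate either is. Applied to this step, the rule turns 9.1 kcal/mol into 11.8 kcal/mol (plus 2.7 kcal/mol); the calculation at B3LYP-D3(BJ)/def2-SVP has 11.6 kcal/mol; the two values lie 0.2 kcal/mol apart, inside the margin.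

How often such an estimate holds was counted on some computed cases of the class; for further cases it may hold less often.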